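What has to happen to the atoms in `N#[C:2][O:4][CH2:3][O:9]O>>[O:4]=[CH2:3].N#[C:2][O:9]O`, and how high is the barrier of this step?

O9-C2 has to form, O4-C2 and C3-O9 have to break, and C3-O4 rises to a double bond. What is called its class here: steps of two public data sets, computed anew, whose bonds form, break and change in order between the same elements and in the same pattern as this one's.

Start with the reactant, `N#[C:2][O:4][CH2:3][O:9]O`, and read it from the nitrogen end. The nitrogen is joined by a triple bond to C2, and these two atoms make up a cyano group. C2 has one further neighbour, O4. O4 links C2 to C3, a methylene carbon with two hydrogens. C3 also carries O9, and O9 bears a hydroxyl group, which makes O9 the inner oxygen of a hydroperoxy group. The reactant is a neutral open chain: it has no drawn ring and no formal charge. C3 stands between two oxygens, O4 and O9, and O4 stands between two carbons, C2 and C3. The atoms of the new bond, O9 and C2, lie three bonds apart along the chain, with C3 and O4 between them.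

At the saddle point, the reacting atoms C2, O4, C3 and O9 form a ring of four atoms. The cyano group changes its oxygen partner, from O4 to O9. The hydrogens take no part in the bond changes: two remain on C3, and one remains in the hydroxyl group. The carbon-nitrogen triple bond and the oxygen-oxygen bond are the same on both sides of the arrow.

The step ends in two molecules. One is formaldehyde, `[CH2:3]=[O:4]`, with O4 as its carbonyl oxygen. The other is `N#[C:2][O:9]O`, in which O9 bears the cyano group and the hydroxyl group.

The geometries come from B3LYP-D3(BJ)/def2-SVP; the barriers, electronic energies in the gas phase, count from the minimum at the reactant end of the path. From B3LYP/def2-SVP to B3LYP-D3(BJ)/def2-SVP this step's barrier goes from 71.1 kcal/mol to 71.4 kcal/mol: by +0.3 kcal/mol. Its class, 112 steps computed alike, has a median of -0.7 kcal/mol for that change, with eight of ten from -1.5 kcal/mol to -0.1 kcal/mol: this step lies over the upper end of that span. What to allow for on a next step of this class computed alike: 0.8 kcal/mol around the barrier at B3LYP/def2-SVP with the class's median added, as in eight of ten or more of these steps. For this step the sum did not come within the allowance: 70.4 kcal/mol, 1.0 kcal/mol from its barrier at B3LYP-D3(BJ)/def2-SVP; taken as it is, the barrier at B3LYP/def2-SVP misses that at B3LYP-D3(BJ)/def2-SVP by 0.3 kcal/mol; this step is itself among the 112 steps counted.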